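`C[C:5]#[N+:1][CH2-:8].CS[C:4](C)=[CH2:7]`

What sits on the reacting atoms? The nitrile ylide `[CH2-:8][N+:1]#[C:5]C` has a methyl group on C5 and a bare methylene end at C8, and it is the same in both reactions. The alkene has a bare methylene end at C7 and, on C4, a methyl group and one further group: methylthio in `C=C(C)SC`, acetyl in `C=C(C)C(C)=O`. The reaction, drawn for the methylthio member, is `C[C:5]#[N+:1][CH2-:8].CS[C:4](C)=[CH2:7]>>CS[C@@:4]1(C)[CH2:8][N:1]=[C:5](C)[CH2:7]1`. Two bonds form, C5-C7 and C8-C4, and the varied group stands directly on C4, an atom that gains a bond.

What should that group do? The forecaster reasoned that a nitrile ylide would respond mainly to how low the empty orbital of the alkene lies. It reasoned that the acetyl group would pull electron density out of the double bond and lower that orbital. The forecaster thought the sulfur of the methylthio group would donate a lone pair into the double bond and do little for the empty orbital. The forecaster expected the acetyl member to have the lower barrier, and the forecaster guessed a size for the gap as well.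

How high are the two barriers? Unless something else is named, an energy here is an electronic energy at ωB97M-V/def2-TZVP on geometries from B3LYP-D3(BJ)/def2-SVP in the gas phase, and a barrier is counted from the separated molecules. The blind forecast that the acetyl member would have the lower barrier holds: the barrier in electronic energy above the separated molecules at ωB97M-V/def2-TZVP//B3LYP-D3(BJ)/def2-SVP in the gas phase for the acetyl member, 1.9 kcal/mol, is lower than that for the methylthio member, 6.6 kcal/mol. The blind forecast of 2.5 kcal/mol for the gap by which the acetyl member would lie below the other, both barriers taken in electronic energy above the separated molecules at ωB97M-V/def2-TZVP//B3LYP-D3(BJ)/def2-SVP in the gas phase, came out 2.2 kcal/mol too small.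

What does the one change on C4 amount to? The barrier in electronic energy above the separated molecules at ωB97M-V/def2-TZVP//B3LYP-D3(BJ)/def2-SVP in the gas phase of the methylthio member lies 4.7 kcal/mol above that of the acetyl member. For the method behind the geometries, the barrier in electronic energy above the separated molecules at B3LYP-D3(BJ)/def2-SVP in the gas phase for the acetyl member, -2.0 kcal/mol, is lower than that for the methylthio member, 3.5 kcal/mol.

How far has each new bond come at the transition state? The charges are IAO charges and the bond orders are of Wiberg's kind, in the IAO basis, at B3LYP-D3(BJ)/def2-SVP. The transition state is early in both members. The varied group stands on C4, and the next bond to ask about is C8-C4. The share of its change in bond order that C8-C4 has made at the transition state of the acetyl member, 11%, is smaller than that at the transition state of the methylthio member, 21%. The other new bond, C5-C7, joins the methylene end of the alkene to the carbon that bears the methyl group of the ylide. The two members are about the same in the share of its change in bond order that C5-C7 has made, the charge on C5 and the charge on C8, all at the transition state. C5-C7 and C8-C4 are about equally far along at the transition state of the methylthio member.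

What charge do the two alkene carbons carry at that point? The charge on C4 at the transition state of the acetyl member, -0.09 e, is more positive than that at the transition state of the methylthio member, -0.13 e, and the charge on C7 at the transition state of the acetyl member, -0.25 e, is more positive than that at the transition state of the methylthio member, -0.30 e.

Where does the step end? Both reactions end in a five-membered ring, with the varied group and the methyl group still on one ring carbon, as in `CS[C@@]1(C)CN=C(C)C1`. The reaction energy in electronic energy between the separate, relaxed molecules of the two sides at ωB97M-V/def2-TZVP//B3LYP-D3(BJ)/def2-SVP in the gas phase for the methylthio member, -77.9 kcal/mol, is lower than that for the acetyl member, -76.1 kcal/mol.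

Does the share of the bond-order change made by C8-C4 go along with the barrier in this pair?

In this pair the lower barrier in electronic energy above the separated molecules at ωB97M-V/def2-TZVP//B3LYP-D3(BJ)/def2-SVP in the gas phase goes with the smaller share of its change in bond order that C8-C4 has made at the transition state.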